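`C[C:7](=[O:5])[N:3](c1ccco1)[Si:1](C)(C)C`

Notes to self, for rereading later. N3 carries three groups: the trimethylsilyl group through Si1, a furan ring through the ring carbon next to the furan oxygen, and the carbonyl carbon C7. C7 in turn holds a methyl group and the double bond to O5. So the chain from Si1 to O5 runs through N3 and C7.

The step as drawn: `C[C:7](=[O:5])[N:3](c1ccco1)[Si:1](C)(C)C>>C/[C:7]([O:5][Si:1](C)(C)C)=[N:3]\c1ccco1`.

The step drawn here, read from left to right, is a 1,3-shift of a silyl group from nitrogen to oxygen.

Reading the two sides against each other: Si1-O5 forms and Si1-N3 breaks. In the same step N3-C7 rises to a double bond and C7-O5 drops to a single bond. The furan ring and the methyl group on C7 keep their bonds as drawn.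

The forecaster pictured Si1 bridged between N3 and O5 at the transition state. The forecaster reasoned that silicon should take up such a bridging geometry readily. The forecaster argued that the nitrogen lone pair would leave O5 partly negative and ready to accept Si1. The forecaster reasoned that bond breaking and bond forming would be well coupled and the shift fairly facile. The forecaster expected the two bonds to change together. The forecaster judged that the transition state would be central, roughly midway between the two ends. The path should run through a single transition state in one continuous stage with no hidden intermediate.

Now the path itself. Conventions for everything below: what follows is electronic energy at B3LYP-D3(BJ)/def2-SVP in the gas phase wherever nothing else is named, with each barrier counted from the minimum at the reactant end of the path. The charges are IAO charges and the bond orders are of Wiberg's kind, in the IAO basis.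

Now Si1, with O5 and N3 as its two contacts: 1% into the stretch of the path in which the bonds change, the electronic energy at B3LYP-D3(BJ)/def2-SVP in the gas phase stands at 8.1 kcal/mol above the minimum at the reactant end of the path; Si1-O5 is 2.60 Å long (bond order 0.07), Si1-N3 is 1.87 Å long (0.69).

Where does the transition state lie? The transition state lies at 41% of the stretch of the path in which the bonds change. The blind forecast that the transition state would be central holds: the two forming and breaking bonds have made 47% of their change in bond order at the transition state, on average: by that measure (under 40% early, over 60% late) it is central; where it lies on the way, in per cent of the stretch, is another measure.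

How high is the climb? The calculation finds a barrier in electronic energy above the minimum at the reactant end of the path at ωB97M-V/def2-TZVP//B3LYP-D3(BJ)/def2-SVP in the gas phase that comes to 17.7 kcal/mol. Beside it stands a barrier in electronic energy above the minimum at the reactant end of the path at B3LYP-D3(BJ)/def2-SVP in the gas phase that comes to 18.6 kcal/mol. The blind forecast of 26.0 kcal/mol for the barrier in electronic energy above the minimum at the reactant end of the path at B3LYP-D3(BJ)/def2-SVP in the gas phase came out 7.4 kcal/mol too high.

Now the sequence. The blind forecast that the two bonds would change together along the path is left without a verdict here.

As for the profile, the forecast that the path would run in one stage holds: the path runs in one stage.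

Back to Si1 with O5 and N3: 98% into the stretch of the path in which the bonds change, the electronic energy at B3LYP-D3(BJ)/def2-SVP in the gas phase stands at 6.3 kcal/mol above the minimum at the reactant end of the path; Si1-O5 is 1.76 Å long (bond order 0.66), Si1-N3 is 2.64 Å long (0.07).

At 98% of that stretch the path is not yet at its end: the energy there lies 4.5 kcal/mol above the minimum at the product end of the path.

The step carries a 1.8 kcal/mol reaction energy in electronic energy between the minima at the two ends of the path at B3LYP-D3(BJ)/def2-SVP in the gas phase.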